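`C[C:5]#[N+:8][O-:2].FC(F)(F)/[N:9]=[CH:4]/c1ccccc1>>C[C:5]1=[N:8][O:2][C@H:4](c2ccccc2)[N:9]1C(F)(F)F`

`C[C:5]#[N+:8][O-:2].N#CC/[N:9]=[CH:4]/c1ccccc1>>C[C:5]1=[N:8][O:2][C@@H:4](c2ccccc2)[N:9]1CC#N`

Taken from left to right as drawn, the one reaction is a 1,3-dipolar cycloaddition of a nitrile oxide to an imine and so is the other.

The one change between the two structures is the group on N9: a trifluoromethyl group in the trifluoromethyl member, a cyanomethyl group in the cyanomethyl member. On the left-hand side of each reaction stand two separate molecules: the nitrile oxide, with a methyl group on C5, and the imine, with a phenyl group on C4 and a double bond between C4 and N9. On the right-hand side stands one molecule, built around a five-membered ring of C5, N8, O2, C4 and N9.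

For both members, the right-hand side has two bonds that the left-hand side lacks: C5-N9 and O2-C4. No drawn link between two atoms disappears entirely, but two bonds lose order in the drawing. C5-N8, a triple bond on the left, is a double bond on the right, and N9-C4 drops to a single bond. The formal plus charge on N8 and the formal minus charge on O2 are gone as well.

The changed group sits directly on N9, an atom whose bonds change, on both sides. On the left, N9 is the imine nitrogen, bonded to C4 and the group; on the right, it is a ring atom bonded to C4, C5 and the group. In the trifluoromethyl member, the atom attached to N9 is the carbon bearing three fluorines. In the cyanomethyl member, it is a methylene carbon, and the cyano group hangs on that carbon, one atom removed from N9.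

What is compared throughout is the reaction energy at B3LYP-D3(BJ)/def2-SVP in the gas phase; right-hand side less left-hand side, taken between the separate, relaxed molecules of the two sides: that is either member's reaction energy; a difference of 1.0 kcal/mol or less is too close to call; above that, the lower reaction energy is the more negative or less positive one; structures are not part of the comparison: reactants and products are those of B3LYP-D3(BJ)/def2-SVP, and so are the harmonic frequencies; free energy is meant at 298.15 K, with each molecule as an ideal gas at 1 atm; where two molecules become one, the free motion of two is traded for vibration in one, and the entropy so lost puts the reaction energy in free energy above the electronic one.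

The reaction energies in electronic energy are -34.0 kcal/mol (the trifluoromethyl member) and -36.5 kcal/mol (the cyanomethyl member): a difference of 2.5 kcal/mol, and the cyanomethyl member lies lower.

The trifluoromethyl member has a reaction energy of -18.1 kcal/mol in free energy, the cyanomethyl member one of -19.6 kcal/mol: a difference of 1.5 kcal/mol, and the cyanomethyl member lies lower.

Run the cyanomethyl member's reaction forwards and the trifluoromethyl member's backwards, on paper: the energy of that exchange is the cyanomethyl member's reaction energy less the trifluoromethyl member's.

Between electronic energy and free energy the shifts in reaction energy are +15.9 kcal/mol for the trifluoromethyl member, +16.9 kcal/mol for the cyanomethyl member; that takes the difference from -2.5 kcal/mol to -1.5 kcal/mol: a change of 1.0 kcal/mol.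

For 79 pairs from 66 reactions of the class, signs aside, the median is 17.2 kcal/mol for a reaction energy's shift and 0.8 kcal/mol for a difference's change, and 1.9 kcal/mol bounds the change in eight pairs out of ten; ranking is possible in electronic energy for 66 pairs: in free energy the ranking comes out the same in 57, opposite in none, too close to call in 9; this pair was itself counted.

Looking ahead to the next pair of this class, take the difference in free energy to be its value in electronic energy: within 1.9 kcal/mol of that value eight times out of ten; of the 66 ranked pairs the ranking survives in 57; single reaction energies are shifted at least twice as much, 17.2 kcal/mol against 0.8 kcal/mol in the median; whether the harmonic treatment is right in itself, these counts do not say.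

This pair's own difference changes by 1.0 kcal/mol between the two settings, within the rule's 1.9 kcal/mol; the cyanomethyl member stays the lower member, in electronic energy and in free energy.

How often such an estimate holds was counted on some computed cases of the class; for further cases it may hold less often.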